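The forecaster could see the two drawn structures, the list of bonds that change and the chair shape asked for; it could see no energy, no distance and no bond order. The reactant `C[C@@:4](C(F)F)([CH2:8][CH:2]=[CH2:9])[CH:6]=[CH2:5]` is an open chain with two terminal alkene groups. Its quaternary carbon C4 bears a methyl group, a difluoromethyl group, the vinyl group made of C6 and C5, and the allyl group that begins at the methylene C8. In the product `C/[C:4](C(F)F)=[CH:6]/[CH2:5][CH2:9][CH:2]=[CH2:8]` the chain is joined differently. C9-C5 forms between the two former alkene ends, and C8-C4 breaks. C4-C6 rises to a double bond and C2-C8 rises to a double bond. C9-C2 drops to a single bond and C6-C5 drops to a single bond. The six reacting atoms C4, C6, C5, C9, C2 and C8 close a ring of six atoms at the transition state, in a chair.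

The forecaster reasoned that the bond at the fully substituted carbon C4 would be weakened. It reasoned that radical-like character developing at C4 would be stabilised by the two alkyl substituents and spread into the vinyl fragment. The breaking contact was therefore expected to be the longer of the two at the saddle point. The forming contact joins two unsubstituted alkene ends, and the forecaster thought that it would behave as in the unsubstituted parent diene. The forecaster argued that the trisubstituted alkene of the product should make the step release energy, and that this should take something off the parent chair barrier. The forecaster pictured both bonds as roughly midway through their change and so expected a central transition state.

The geometry of the saddle point comes first. The optimised chair structure has C9-C5 measuring 2.12 Å at the transition state, on the way to C9-C5 measuring 1.55 Å at the product end of the path. For this forming contact, the blind forecast of 2.05 Å for C9-C5 at the transition state was 0.07 Å too short, which counts as a hit. The other sigma bond starts with C8-C4 measuring 1.56 Å at the reactant end of the path, and the saddle point shows C8-C4 measuring 2.11 Å at the transition state. The forecast of 2.25 Å for C8-C4 was 0.14 Å too long, which counts as a hit. Set side by side, C9-C5 at the transition state, 2.12 Å, and C8-C4, 2.11 Å, are about the same. The vibrational analysis yields a single imaginary frequency of 483i cm-1; within that mode, C9-C5 makes up 56% of the stretching of the two forming and breaking bonds in the imaginary mode.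

How far have the bonds come at this point? One convention is needed here: by bond order is meant the Wiberg bond order in the IAO basis, by charge the IAO charge. The sigma contacts carry a C9-C5 bond order of 0.44 at the transition state and a C8-C4 bond order of 0.45. Of the four pi bonds, the allyl side has a C2-C8 bond order of 1.43 and a C9-C2 bond order of 1.46, the vinyl side a C4-C6 bond order of 1.37 and a C6-C5 bond order of 1.47. In terms of progress, the two forming and breaking bonds have made 49% of their change in bond order on average, and the calculation assigns a synchronicity of 0.92 at the transition state. Along the path the bonds change in one stage. On the place of the saddle point along the path, the blind forecast that the transition state would be central holds: the saddle point is central.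

The energies remain, and their convention is this: unless something else is named, an energy here is an electronic energy at B3LYP-D3(BJ)/def2-SVP in the gas phase, and a barrier is counted from the minimum at the reactant end of the path. The two minima are linked by a reaction energy in electronic energy between the minima at the two ends of the path at B3LYP-D3(BJ)/def2-SVP in the gas phase that comes to -2.5 kcal/mol. The climb to the chair saddle point comes out as a barrier of 30.4 kcal/mol in electronic energy above the minimum at the reactant end of the path at B3LYP-D3(BJ)/def2-SVP in the gas phase. Against this value, the blind forecast of 29.0 kcal/mol for the barrier in electronic energy above the minimum at the reactant end of the path at B3LYP-D3(BJ)/def2-SVP in the gas phase was 1.4 kcal/mol too low, which counts as a hit.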